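`CC(C)(CC#N)[C:3]#[CH:7].C[BH:2]C>>CC(C)(CC#N)[C:3](=[CH2:7])[B:2](C)C`

`CC(C)(F)[C:3]#[CH:7].C[BH:2]C>>CC(C)(F)[C:3](=[CH2:7])[B:2](C)C`

One class holds both reactions shown: taken from left to right as drawn, either one is a hydroboration of an alkyne by a free monomeric borane, boron and hydrogen adding to one side over four centres.

The one change between the two structures is a single group: the cyanomethyl member carries a cyanomethyl group where the fluoro member carries a fluorine atom. On the left-hand side of each reaction stand two molecules. One is the terminal alkyne, whose triple bond joins C3 to C7; C7 carries a hydrogen atom, and C3 is bonded to a carbon that bears two methyl groups and the changed group. The other is dimethylborane, the same molecule in both members, with boron B2 holding two methyl groups and the hydrogen H2. On the right-hand side of each reaction stands one molecule, an alkene. For both members the bonds change in the same way. The C3-B2 bond and the C7-H2 bond are new, and the B2-H2 bond is gone. C3-C7, a triple bond on the left-hand side, is a double bond on the right-hand side. C3 now carries the boron with its two methyl groups, and C7 is a methylene end. The changed group stands on neither C3 nor C7. In the fluoro member the fluorine atom is bonded to the carbon next to C3, on each side. In the cyanomethyl member the methylene carbon of the group occupies that same place, and the cyano group stands on that methylene carbon.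

Reactants and products keep the structures optimised at B3LYP-D3(BJ)/def2-SVP, at whichever level their energy is computed; a reaction energy is, for both members, the difference between the separate, relaxed molecules of the two sides, left-hand side subtracted from right-hand side; gas phase and electronic energy are common to the four reaction energies; a difference of 1.0 kcal/mol or less is too close to call; above that, the lower reaction energy is the more negative or less positive one.

The cyanomethyl member's reaction energy at M06-2X/def2-TZVP amounts to -44.5 kcal/mol, the fluoro member's to -49.3 kcal/mol; the difference comes to 4.8 kcal/mol, and the lower value belongs to the fluoro member.

The reaction energies at ωB97M-V/def2-TZVP are -46.2 kcal/mol (the cyanomethyl member) and -50.8 kcal/mol (the fluoro member); the difference comes to 4.6 kcal/mol, and the lower value belongs to the fluoro member.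

The difference, the fluoro member's reaction energy less the cyanomethyl member's, is itself a reaction energy: that of a formal exchange, the fluoro member's reaction run forwards and the cyanomethyl member's run backwards.

On going from M06-2X/def2-TZVP to ωB97M-V/def2-TZVP the reaction energy of the cyanomethyl member shifts by -1.7 kcal/mol, the one of the fluoro member by -1.5 kcal/mol; with its sign, the difference is -4.8 kcal/mol before and -4.6 kcal/mol after the change, 0.2 kcal/mol apart.

For 90 counted pairs from 68 reactions of the class, a reaction energy shifts by 1.8 kcal/mol in the median, a difference by 0.2 kcal/mol (sizes only); eight in ten differences change by 0.4 kcal/mol at most; a lower member can be named at M06-2X/def2-TZVP in 56 pairs: at ωB97M-V/def2-TZVP the same member is lower in 56, the other in none, and the call is too close in none; this pair is one of the pairs counted for the class.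

In the case of one more pair from this class, carry the difference at M06-2X/def2-TZVP over unchanged; eight times out of ten the difference at ωB97M-V/def2-TZVP lies within 0.4 kcal/mol of that; the lower member stays the lower in 56 of 56 pairs that can be ranked; a difference changes by 0.2 kcal/mol in the median, a reaction energy on its own shifts by 1.8 kcal/mol: at least twice as much; the counts compare one setting with the other and give no verdict on either level.

This pair: a change of 0.2 kcal/mol in the difference, within the 0.4 kcal/mol that covers eight pairs in ten; at M06-2X/def2-TZVP as at ωB97M-V/def2-TZVP, the lower reaction energy belongs to the fluoro member.

How often such an estimate holds was counted on some computed cases of the class; for further cases it may hold less often.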